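Begin with the groups next to the metal, and keep this step before you: `[Cu:2]<-1(<-[CH2:4]=[CH:3]1CNc1c2c(cccc2)nc(NCc2ncccc2)n1)([B:1]1OCCO1)<-[P:5](C(C)C)(C(C)C)C(C)C>>[Cu:2](<-[P:5](C(C)C)(C(C)C)C(C)C)[C@H:3]([CH2:4][B:1]1OCCO1)CNc1c2ccccc2nc(n1)NCc1ccccn1`

What does the metal hold at the start? At the start Cu2 bears triisopropylphosphine and a boryl group. Arrows mark ligand atoms that lend electrons to the metal, and arrows from neighbouring carbons stand for one side-on hold. The alkene C3-C4 is the side-on partner on Cu2, and C3 carries an aminomethyl arm ending in a quinazoline with a pyridylmethylamino group on it. B1 sits in a five-membered ring, with an oxygen on each side of it.

What kind of step is this? The step is the shift of a boryl group from copper to the end carbon of a bound alkene. In the drawing C4-B1 forms, and Cu2-B1 and Cu2-C4 break. Behind both energies and geometries stands a neural network potential named OrbMol v2; OrbMol v2 approximates ωB97M-V/def2-TZVPD, and a small network trained at that level on like steps corrected energies and geometries alike. All three points were treated with paired spins, as a singlet. No other reactive group of the molecule was tried. The direction of addition was set by the drawing and not chosen by the calculation, and the direction with Cu2 on C4 is not covered here.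

The forecaster was given the structures, the type of step, the method and a remark on the start, and no number. The forecaster took the boryl group for a strong donor with an empty boron orbital, and it read the step as mainly boron attacking the terminal carbon C4 while the electron-rich copper-boron bond pushed density into the antibonding orbital of the alkene. It reasoned that boron went to the unhindered end, leaving copper on C3, the substituted carbon with the electron-withdrawing aminomethyl arm. It judged triisopropylphosphine a bulky, fairly strong donor, weaker than a carbene-type ligand, and it expected copper to end with only the phosphine and the alkyl group on it, after a T-like distortion at the transition state. It reasoned that the small oxygen-bearing boron ring kept boron fairly electrophilic and eased the cyclic passage, but that an unactivated alkene, already held side-on at the start, had to pay back part of that hold. It therefore settled on a modest barrier, and it judged that the large heterocyclic arm added little beyond some dispersion contact. It expected a clearly downhill step, as a copper-boron bond and an alkene pi bond gave way to a strong carbon-boron bond and a copper-alkyl bond, trimmed a little by the secondary alkyl group on copper and the loss of the side-on hold. It placed the saddle point early to middling, and it reasoned that the copper-boron bond stretched only a little, with boron still bridged between copper and C4.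

Counting starts at the starting form, in gas-phase electronic energy. What does the calculation give? The step takes a climb of 13.7 kcal/mol to the saddle point. The barrier belongs to a single initial conformer. The guess of 10.5 kcal/mol for the barrier turned out 3.2 kcal/mol too low.

Where does the step finish? The step ends 23.8 kcal/mol below its start. On end minus start the forecaster named -22.0 kcal/mol, which is 1.8 kcal/mol too high.

What happens at the boron end? In the starting form Cu2-B1 is 2.04 Å, at the top of the barrier 2.06 Å. On Cu2-B1 at the saddle the forecaster said 2.15 Å, which is 0.09 Å too long.

And the alkene carbons? Cu2-C4 is 2.07 Å in the starting form, 1.99 Å at the top of the barrier and 2.97 Å in the final form. In the starting form Cu2-C3 is 2.12 Å, at the top of the barrier 2.00 Å, in the final form 1.97 Å. C3-C4 moves from 1.38 Å through 1.48 Å at the top of the barrier to 1.56 Å. Cu2-P5 passes from 2.26 Å through 2.17 Å at the top of the barrier to 2.23 Å.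

What of the new bond? In the final form C4-B1 comes to 1.56 Å. The saddle-point length of C4-B1 is left out, as the method fixes it less well.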